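Note to self, reading the drawing before anything else. In `[H]/N=C(/C)C=[CH2:1]` the reacting carbon C1 is the terminal methylene carbon of a vinyl group, carrying H1 and one further hydrogen. Its vinyl neighbour bears one hydrogen and is joined to an imine carbon that carries a methyl group and a double bond to a nitrogen with its own hydrogen. The partner, `[H]/N=[CH:6]\[O:7]C`, is methyl formimidate: C6 carries one hydrogen, a double bond to a nitrogen with its own hydrogen, and O7, and O7 bears a methyl group. The whole step as drawn is `[H]/N=C(/C)C=[CH2:1].[H]/N=[CH:6]\[O:7]C>>C[OH:7].[H]\N=C(C)/C=[CH:1]\[CH:6]=N/[H]`.

A carbon-carbon bond forms, a hydrogen-oxygen bond forms, a carbon-hydrogen bond breaks and a carbon-oxygen bond breaks: this pattern the step shares with the other members of its class, steps that start from two molecules, all from a public data set, all recomputed at one level. Membership goes by the changing bonds and by which of them share an atom, not by what else the molecules bear; the largest member has 10 non-hydrogen atoms.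

Now the named atoms. On the vinyl end, C1-H1 breaks; on the partner, C6-O7 breaks. H1 ends up on O7, where O7-H1 forms, and the new carbon-carbon bond is C6-C1, which forms in the same step. At the saddle point C1, C6, O7 and H1 make up a ring of four atoms. One product is methanol, `C[OH:7]`, where O7 bears the former H1 and the methyl group. The other is `[H]\N=[CH:6]/[CH:1]=C\C(C)=N/[H]`, an open chain with two imine ends, in which C1 now bears one hydrogen and C6 has C1 in the place of O7.

B3LYP-D3(BJ)/def2-SVP for energies, geometries and harmonic frequencies alike, ideal gases at 298.15 K and 1 atm each; in this class two molecules meet at the saddle point, and barriers count from the separated molecules. Three terms lead from the electronic barrier to the free energy of activation: zero-point energy, thermal enthalpy, and minus the temperature times the entropy, each as a change. This step's barrier is 74.1 kcal/mol in electronic energy and 81.6 kcal/mol in free energy: a correction of +7.5 kcal/mol. At the saddle point the two partners travel and tumble as one body; the free motion that is lost shows in the entropy term, +11.3 kcal/mol by itself. Over 71 counted steps of the class: a median correction of +8.2 kcal/mol, +6.4 kcal/mol to +9.4 kcal/mol for four in five; this step's correction lies inside that range. To estimate a further step of this class, add 8.2 kcal/mol to its electronic barrier and expect to be within 1.8 kcal/mol, as for at least four in five counted steps. The rule's answer for this step is 82.3 kcal/mol, the calculated barrier 81.6 kcal/mol; they part by 0.7 kcal/mol: inside the margin. This step's electronic barrier is better taken from ωB97M-V/def2-TZVP, which on the same geometries gives 82.5 kcal/mol.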